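Right, let us start with what you can read off the drawing, taking the two reactants one at a time. In `[CH2:7]=[N+:8]=[N-:2]`, what sits on C7? Two hydrogens, and a double bond to N8, the central nitrogen with the formal plus charge. Next to N8 stands N2, the terminal nitrogen with the formal minus charge, and it carries nothing else. In `N#CC[N:6]=[CH2:1]`, what sits on C1? Again two hydrogens, and a double bond to N6. N6 in turn carries a methylene group, and that methylene group bears the cyano group, so the cyano group stands one carbon away from N6.

Now put the two side by side: `[CH2:7]=[N+:8]=[N-:2].N#CC[N:6]=[CH2:1]>>N#CC[N:6]1[N:2]=[N:8][CH2:7][CH2:1]1`. As drawn, from left to right, this step is a 1,3-dipolar cycloaddition of a diazo compound to an imine.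

Follow the labels across the arrow. C7 is joined to C1, and N2 is joined to N6, so two bonds form. The product holds a five-membered ring. Which atoms make it up? Walk around it and you meet C7, N8, N2, N6 and C1, with the cyano side chain still on N6. As drawn, C7-N8 drops to a single bond, and C1-N6 drops to a single bond as well.

You need two conventions for the walk along the path. For the energies, the level is B3LYP-D3(BJ)/def2-SVP in the gas phase, the energies are given in electronic energy and a barrier is counted from the complex of the two partners, unless something else is named. For the bonds, the bond orders are of Wiberg's kind, in the IAO basis. On this path, along the path the bonds change in one stage.

Where on the path does the transition state lie? 41% of the stretch of the path in which the bonds change lies before the transition state. Now look at C7-C1 and N2-N6 at that saddle point: once 41% of the stretch of the path in which the bonds change lies behind, the electronic energy at B3LYP-D3(BJ)/def2-SVP in the gas phase has come to 15.7 kcal/mol above the complex of the two partners; C7-C1 measures 2.04 Å (bond order 0.47), N2-N6 measures 2.31 Å (0.27). How high is that pass, then? The calculation arrives at a barrier of 15.7 kcal/mol at B3LYP-D3(BJ)/def2-SVP in the gas phase, in electronic energy, above the complex of the two partners. Beside it stands a barrier of 17.3 kcal/mol at ωB97M-V/def2-TZVP//B3LYP-D3(BJ)/def2-SVP in the gas phase, in electronic energy, above the complex of the two partners. And how far have the forming bonds moved in bond order at this saddle point? At the transition state the two forming bonds stand, on average, at 36% of their change in bond order; under 40% counts as early and over 60% as late, so it is early; the per cent of the stretch measures something else, the place on the way.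

Now keep your eye on C7-C1 and N2-N6 once more: once 74% of the stretch of the path in which the bonds change lies behind, the electronic energy at B3LYP-D3(BJ)/def2-SVP in the gas phase has come to 2.1 kcal/mol below the complex of the two partners; C7-C1 measures 1.58 Å (bond order 0.94), N2-N6 measures 1.91 Å (0.67). Mind you, at 74% of that stretch the path is not yet at its end: the energy there lies 20.5 kcal/mol above the minimum at the product end of the path. The step as a whole carries a reaction energy of -22.6 kcal/mol at B3LYP-D3(BJ)/def2-SVP in the gas phase, in electronic energy, between the minima at the two ends of the path.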